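`C[CH2:9][C@H:2](O)[C:7](N)=O`

Of the bonds C7-H9, C9-H9 and C2-C7 in `C[CH2:9][C@H:2](O)[C:7](N)=O>>C/[CH:9]=[CH:2]\O.N[CH:7]=O`, which have to be made and which have to be broken?

A class here gathers steps in which the same bonds change; in this step a carbon-hydrogen bond forms, a carbon-carbon bond breaks, a carbon-hydrogen bond breaks and a carbon-carbon single bond becomes a double bond; its fellow members are steps that start from one molecule, from two public data sets, recomputed here. Of a structure only the changing bonds, and which of them have an atom in common, decide on membership; 10 non-hydrogen atoms is the largest member's size.

Let us take your three bonds in turn, starting from the molecule that holds them. The one starting molecule is an amide of a hydroxy acid, a chain of four carbons that ends in the amide carbon C7, which carries an amino group and a doubly bonded oxygen. Its neighbour C2 is a stereocentre as drawn and bears a hydroxyl group, one hydrogen, C7 and C9. C9 is a methylene carbon: besides C2 it holds a methyl group and two hydrogens, one of which is H9. C2-C7 breaks, and the molecule comes apart into two products. H9 changes partner: C9-H9 breaks and C7-H9 forms, in the same step. C7 now bears the amino group, the oxygen and the former H9, which makes that product formamide. C2-C9 rises to a double bond, and the other product is an enol, with the hydroxyl group on C2 and the methyl group on C9 drawn cis. At the saddle point the reacting atoms C2, C7, C9 and H9 form a ring of four atoms.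

Measured from the minimum at the reactant end of the path, the two barriers share one level, B3LYP-D3(BJ)/def2-SVP in the gas phase, which also gave geometries and harmonic frequencies; in this class one molecule passes through the saddle point. The energy that vibrations keep at absolute zero, the zero-point energy, differs between starting point and saddle point: that difference is added to the electronic barrier. In electronic energy the barrier is 97.6 kcal/mol, with zero-point energy 94.0 kcal/mol: this step's correction comes to -3.6 kcal/mol. 270 steps of the class are counted: their median correction is -3.7 kcal/mol, and four of five run from -5.7 kcal/mol to -2.9 kcal/mol; this step's correction lies inside that range. An estimate for a further step of the class: its electronic barrier with 3.7 kcal/mol taken off, give or take 2.0 kcal/mol; at least four counted steps in five bear that out. The rule's answer for this step is 93.9 kcal/mol, the calculated barrier 94.0 kcal/mol; they part by 0.1 kcal/mol: inside the margin.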